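What could the forecaster see? It had the structures, the bonds that change, the level, the medium and what was asked. It had no number of the calculation. I begin where it began, with the drawing.

`c1cc2o[c:1]([cH:5]c2cc1O)[CH:4]CC/C=C(/CCC=C(C)C)C.O=S(c1ccccc1)([CH:2]=[CH2:6])=O>>C(/C)(=C/CC[C@@H:4]([c:1]1oc2ccc(O)cc2[cH:5]1)[CH2:6][CH:2]S(=O)(=O)c1ccccc1)CCC=C(C)C`

In kind, the step is an addition of a carbon radical to an alkene that carries an acceptor group.

I read the left side. The substrate has a fused ring system with a hydroxyl group on its six-membered ring. C1 and C5 belong to the five-membered ring, and C1 also carries the ring oxygen. C4 sits outside the ring, bonded to C1, and it bears one hydrogen and the unpaired electron. A chain with two further alkenes hangs from C4. I leave that chain alone, because none of the listed bonds lies in it.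

Now the partner. The phenyl vinyl sulfone has C2 bonded to sulfur, and C6 is the terminal methylene carbon of its alkene.

I read the right side. C4-C6 forms, and it is the one new bond as drawn. C6-C2 becomes a single bond. C2 now bears the unpaired electron, next to the sulfonyl group.

That is all the drawing gives me. What did the forecaster make of it? The forecaster reasoned that the radical at C4 would be spread into the ring through C1 and C5. It thought that radical electron-rich and nucleophilic. The forecaster argued that the sulfonyl group would lower the acceptor orbital of the alkene, and that the two partners would be well matched. Polar charge transfer should lower the barrier somewhat.

The forecaster assumed a cost on the other side. It reasoned that forming the new sigma bond would sacrifice the delocalisation into the ring. It expected the sulfonyl group to stabilise the new radical much less effectively. The barrier should then be higher than for a simple alkyl radical. It reasoned that some attraction between the partners would be given up at the saddle point, and that this would push the barrier up. The forecaster pictured an early to middling transition state, so C4-C6 should be long there. It concluded with one firm value for the barrier and one for that length.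

Now I turn to the calculation. The measure is gas-phase electronic energy, from the two partners' complex. A neural network potential named OrbMol v2 gave coordinates and energies.

How high is the step? The calculation gives it a 16.2 kcal/mol barrier. The blind guess of 11.0 kcal/mol for the barrier came out 5.2 kcal/mol too low. Next comes a -6.2 kcal/mol reaction energy, between the two end minima. Only one starting conformer and arrangement of the partners was followed.

Now the geometry. I commit to three bonds beside the new one: C6-C2, C4-C1 and C1-C5. Here I set down C6-C2 at 1.32 Å at the start of the path, with C4-C1 of length 1.37 Å at the start of the path and C1-C5 at 1.40 Å at the path's start. Beside them I place C6-C2 at 1.36 Å at the saddle point, C4-C1 at 1.43 Å at the saddle point and C1-C5 at 1.36 Å in the transition state. Then come C6-C2 at 1.48 Å at the end of the path, C4-C1 at 1.49 Å at the path's end and C1-C5 at 1.35 Å at the end of the path.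

One bond remains. For the new bond I note C4-C6 of length 1.55 Å at the path's end. That leaves C4-C6 at 2.14 Å at the saddle. The guess of 2.28 Å for C4-C6 ended up 0.14 Å too long. The potential was built to copy ωB97M-V in def2-TZVPD.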